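`C/[N:7]=[C:9](\N)[CH:1]=[N+:4]=[N-:8]`

A: Begin with the ring in which the bonds change: at the saddle point the reacting atoms N7, C9, C1, N4 and N8 form a ring of five atoms. The starting material is `C/[N:7]=[C:9](\N)[CH:1]=[N+:4]=[N-:8]`, an open chain. N7 carries a methyl group and is drawn with a double bond to C9. C9 also bears the amino group and is bonded to C1, which holds the diazo unit N4, N8.

B: And the terminal atom N8 has the formal negative charge, N4 the positive one. What closes the chain?

A: N7-N8 forms. That is the one new bond. The product is `C[n:7]1[n:8][n:4][cH:1][c:9]1N`, a five-membered ring as drawn, with the methyl group still on N7 and the amino group still on C9.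

B: Nothing breaks?

A: Nothing breaks. The other bonds along the chain are redistributed within the new cycle.

B: Where do the geometries come from?

A: The saddle point and the minima on both sides were optimised at B3LYP-D3(BJ)/def2-SVP in the gas phase. The other two levels are single points on those structures.

B: Then two things are open. How far does the barrier move when the level changes? And which way?

A: One convention before any energy: what follows is electronic energy at B3LYP-D3(BJ)/def2-SVP in the gas phase wherever nothing else is named, with each barrier counted from the minimum at the reactant end of the path.

B: Start with the same method without its correction term.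

A: There, in electronic energy in the gas phase, the change from B3LYP-D3(BJ)/def2-SVP to B3LYP/def2-SVP//B3LYP-D3(BJ)/def2-SVP moves the barrier, counted from the minimum at the reactant end of the path, by 0.6 kcal/mol, which counts as about the same.

B: And the third level?

A: Here, in electronic energy in the gas phase, the change from B3LYP-D3(BJ)/def2-SVP to ωB97M-V/def2-TZVP//B3LYP-D3(BJ)/def2-SVP raises the barrier, counted from the minimum at the reactant end of the path, by 2.5 kcal/mol.

B: Now the barriers themselves, in that order of levels.

A: For this ring closure, keeping the structures of the saddle point and of the minima on both sides as B3LYP-D3(BJ)/def2-SVP gave them, the barrier in electronic energy above the minimum at the reactant end of the path in the gas phase is 8.1 kcal/mol at B3LYP-D3(BJ)/def2-SVP, 8.7 kcal/mol at B3LYP/def2-SVP and 10.6 kcal/mol at ωB97M-V/def2-TZVP.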